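The ring of atoms in which the bonds change has four members at the saddle point of this step: `C=[C:3]([NH-:9])[NH2+:8][C:5](=C)C>>C=[C:3]([NH:9][C:5](=C)C)[NH2:8]`.

A carbon-nitrogen bond forms and a carbon-nitrogen bond breaks: this step and the other members of its class, steps that start from one molecule, taken from two public data sets and computed anew, share this pattern of bonds.

For the class it counts which bonds change and which of them share an atom, nothing else in the molecule; no member has more than 9 non-hydrogen atoms.

Which atoms make up that ring? They are N9, C3, N8 and C5.

What is the reactant as drawn? It is an open-chain molecule of seven non-hydrogen atoms, neutral overall, with two formal charges on its two nitrogens.

What sits at each reacting atom? C3 bears a methylene end through a double bond and is bonded to both nitrogens. N9 carries one hydrogen and the negative charge. N8 carries two hydrogens and the positive charge, and it links C3 to C5. C5 bears a second methylene end through a double bond and a methyl group.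

Which bonds change as drawn? N9-C5 forms and C5-N8 breaks, in the same step.

What is new in the product? The new N9-C5 bond makes N9 the link between C3 and C5, with its one hydrogen, and leaves N8 an amino group on C3; both nitrogens are formally uncharged.

In this class one molecule passes through the saddle point; level, geometries and harmonic frequencies: B3LYP-D3(BJ)/def2-SVP, gas phase; both barriers count from the minimum at the reactant end of the path.

At absolute zero the vibrations still hold energy, the zero-point energy; its change up to the saddle point corrects the electronic barrier.

-1.7 kcal/mol: that is the correction of this step, whose barrier is 29.1 kcal/mol in electronic energy and 27.4 kcal/mol with zero-point energy.

Four in five of 49 counted steps of the class show a correction from -3.1 kcal/mol to -1.4 kcal/mol, median -2.2 kcal/mol; this step's correction lies inside that range.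

To estimate a further step of this class, take 2.2 kcal/mol off its electronic barrier and expect to be within 0.9 kcal/mol, as for at least four in five counted steps.

Checked on this step itself: 26.9 kcal/mol from the rule, 27.4 kcal/mol from the calculation, a distance of 0.5 kcal/mol, inside the margin.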